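At the reactant end of the path the molecule is an open chain with no ring in it. The step as drawn is `COC[C:5]#[N+:9][N-:8]/[C:3](C)=[N:6]/C(C)C>>COC[c:5]1[n:9][n:8][c:3](C)[n:6]1C(C)C`. As drawn, from left to right, this step is a ring closure of an N-imidoyl nitrile imine to a 4H-1,2,4-triazole. Reading along the chain of the reactant, C5 carries a methoxymethyl group and is drawn with a triple bond to N9, which bears a formal positive charge. N9 is joined to N8, which bears a formal negative charge, and N8 is joined to C3. C3 carries a methyl group and is drawn with a double bond to N6, and N6 carries an isopropyl group. The atoms C5, N9, N8, C3 and N6 thus form an unbroken row whose outer atoms are C5 and N6. A bond between those outer atoms closes the row on itself, so C5-N6 is the new bond, and no bond breaks as drawn. The drawing of the product carries neither formal charge. The product has a five-membered ring with three nitrogen atoms and two carbon atoms. In that ring C3-N6 drops to a single bond and N8-C3 rises to a double bond, and C5-N9 is drawn double where the reactant has it triple.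

Energies and bond orders now come in. Here the level is B3LYP-D3(BJ)/def2-SVP in the gas phase, energies are told in electronic energy and a barrier is measured from the minimum at the reactant end of the path, save where something else is named. The bond orders are of Wiberg's kind, in the IAO basis and the charges are IAO charges. The bond to watch along the path is C5-N6. Where does the transition state lie? The transition state is reached at 15% of the stretch of the path in which the bonds change. The atoms to look at there are C5 and N6. At 15% of the stretch of the path in which the bonds change, the electronic energy at B3LYP-D3(BJ)/def2-SVP in the gas phase is 5.0 kcal/mol above the minimum at the reactant end of the path, with C5-N6 at 2.48 Å (bond order 0.19). How high is the barrier? The calculation gives a barrier of 5.0 kcal/mol above the minimum at the reactant end of the path, in electronic energy at B3LYP-D3(BJ)/def2-SVP in the gas phase, and a second method gives a barrier of 3.1 kcal/mol above the minimum at the reactant end of the path, in electronic energy at ωB97M-V/def2-TZVP//B3LYP-D3(BJ)/def2-SVP in the gas phase. How far along its change is the forming bond at the transition state? At the transition state the forming bond stands at 11% of its change in bond order; under 40% counts as early and over 60% as late, so it is early; the per cent of the stretch measures something else, the place on the way. The path has a single stage. Where does C5-N6 reach half of its change? C5-N6 reaches half of its change at 56% of the stretch of the path in which the bonds change. The pair C5 and N6 is the one to read once more. At 98% of the stretch of the path in which the bonds change, the electronic energy at B3LYP-D3(BJ)/def2-SVP in the gas phase is 35.2 kcal/mol below the minimum at the reactant end of the path, with C5-N6 at 1.47 Å (bond order 1.13). The point at 98% of that stretch is not the path's end: its energy stands 16.7 kcal/mol above the minimum at the product end of the path. The calculation finds a -51.9 kcal/mol reaction energy between the minima at the two ends of the path, in electronic energy at B3LYP-D3(BJ)/def2-SVP in the gas phase. On the same geometries the more reliable ωB97M-V/def2-TZVP gives this step a reaction energy of -59.9 kcal/mol.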